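`O=[C:5]1[CH:4]=[C:3](C2OCCO2)[C@H:9]1Cl`

A chlorine atom on C9 and a five-membered ring with two oxygen atoms on C3 are the substituents of the four-membered ring in `O=[C:5]1[CH:4]=[C:3](C2OCCO2)[C@H:9]1Cl>>O=[C:5]=[CH:4]/[C:3](C1OCCO1)=[CH:9]/Cl`. The step drawn here, read from left to right, is an electrocyclic ring opening of a cyclobutenone to a vinylketene.

The four-membered ring of the reactant consists of C5, C4, C3 and C9, and all four of its members are carbon. C5 is the carbonyl carbon, joined to its oxygen by a double bond and to C4 and C9 by single bonds. C4 carries one hydrogen and is joined to C3 by the one carbon-carbon double bond of the ring. C3 bears the five-membered ring, attached through the carbon that stands between that ring's two oxygen atoms; none of the bonds of this substituent changes in the step as drawn. C9 carries a hydrogen and the chlorine, is bonded to both C3 and C5, and is the one stereocentre drawn in the reactant. The chlorine therefore stands on the ring carbon next to the carbonyl carbon, and the oxygen-bearing substituent stands on the neighbouring carbon on the other side of C9.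

One bond breaks: C5-C9, the ring bond between the carbonyl carbon and the chlorine-bearing carbon. No bond between two separate atoms forms. C5-C4 rises to a double bond, C3-C9 rises to a double bond, and C4-C3 drops to a single bond. The four-membered ring is absent from `O=[C:5]=[CH:4]/[C:3](=[CH:9]/Cl)C1OCCO1`: C5 now bears two double bonds, one to its oxygen and one to C4, and C9 bears its hydrogen and chlorine at the end of a new double bond to C3.

B3LYP-D3(BJ)/def2-SVP for energies, geometries and harmonic frequencies alike, an ideal gas at 298.15 K and 1 atm; in this class one molecule passes through the saddle point, and barriers count from the reactant at its lowest located minimum. Added here are the changes in zero-point energy and thermal enthalpy and the entropy term, which is minus the temperature times the change in entropy. This reaction's barrier: 23.1 kcal/mol in electronic energy, 21.3 kcal/mol in free energy; the correction is -1.8 kcal/mol. By itself the entropy term is -0.1 kcal/mol: on one molecule's way to the saddle point, translation and nearly all rotation stay as they were. 606 reactions counted for the class: a median correction of -1.8 kcal/mol, four in five between -2.4 kcal/mol and -1.3 kcal/mol; here it lies inside that range. Among these reactions a correction of -1.8 kcal/mol brought the electronic barrier to the one in free energy, within a margin of 0.6 kcal/mol, in at least four cases in five. 23.1 kcal/mol less 1.8 kcal/mol leaves 21.3 kcal/mol; computed: 21.3 kcal/mol; the gap, 0.0 kcal/mol, lies inside the margin.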